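How high is the barrier of this fragmentation, and how far does the number differ from one level of theory to another?

Let us begin with the ring of atoms in which the bonds change, and read it off the reaction: `[H]/N=[C:2](/[N:8](C)[C:4](C)=O)[CH:6](C)C>>C[C:4](=O)[CH:6](C)C.C[N:8]=[C:2]=N`. At the saddle point, C2, N8, C4 and C6 form a ring of four atoms.

Take the reactant atom by atom. C2 is double-bonded to a nitrogen that carries a hydrogen, and it is also joined to C6 and N8. C6 bears a hydrogen and two methyl groups. N8 bears a methyl group and links C2 to C4, and C4 bears a methyl group and a carbonyl oxygen.

Now compare the two sides of the arrow. The C6-C4 bond forms, C6-C2 breaks and N8-C4 breaks, while N8-C2 rises to a double bond. One product is a ketone, in which C4 keeps its oxygen and its methyl group and is now bonded to C6. The other is a chain of N8, C2 and the second nitrogen, joined by two double bonds.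

So your question has two parts. How high is the saddle point of this step, and what number does each level give for it?

The saddle point and the minima on both sides were optimised at B3LYP-D3(BJ)/def2-SVP in the gas phase. Each other level is a single point on those geometries. For what comes next, energies are given in electronic energy at B3LYP-D3(BJ)/def2-SVP in the gas phase, unless something else is named, and a barrier is counted from the minimum at the reactant end of the path. The calculation gives this step a barrier of 86.9 kcal/mol in electronic energy above the minimum at the reactant end of the path at B3LYP-D3(BJ)/def2-SVP in the gas phase. The two ends of the path are separated by a 20.4 kcal/mol reaction energy in electronic energy between the minima at the two ends of the path at B3LYP-D3(BJ)/def2-SVP in the gas phase.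

The next level in line keeps the basis set. On those geometries it yields a barrier of 87.5 kcal/mol in electronic energy above the minimum at the reactant end of the path at B3LYP/def2-SVP//B3LYP-D3(BJ)/def2-SVP in the gas phase. Alongside it stands an 18.3 kcal/mol reaction energy in electronic energy between the minima at the two ends of the path at B3LYP/def2-SVP//B3LYP-D3(BJ)/def2-SVP in the gas phase. In electronic energy in the gas phase, the change from B3LYP-D3(BJ)/def2-SVP to B3LYP/def2-SVP//B3LYP-D3(BJ)/def2-SVP moves the barrier, counted from the minimum at the reactant end of the path, by 0.6 kcal/mol, which counts as about the same.

Two levels with another functional and another basis set remain, and we take them in turn. The first, on the same geometries, yields a barrier of 91.9 kcal/mol in electronic energy above the minimum at the reactant end of the path at M06-2X/def2-TZVP//B3LYP-D3(BJ)/def2-SVP in the gas phase. For the ends of the path there is a 21.3 kcal/mol reaction energy in electronic energy between the minima at the two ends of the path at M06-2X/def2-TZVP//B3LYP-D3(BJ)/def2-SVP in the gas phase. In electronic energy in the gas phase, the change from B3LYP-D3(BJ)/def2-SVP to M06-2X/def2-TZVP//B3LYP-D3(BJ)/def2-SVP raises the barrier, counted from the minimum at the reactant end of the path, by 5.0 kcal/mol.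

The second, again on those geometries, yields a barrier of 92.7 kcal/mol in electronic energy above the minimum at the reactant end of the path at ωB97M-V/def2-TZVP//B3LYP-D3(BJ)/def2-SVP in the gas phase. The ends of the path come with a 21.7 kcal/mol reaction energy in electronic energy between the minima at the two ends of the path at ωB97M-V/def2-TZVP//B3LYP-D3(BJ)/def2-SVP in the gas phase. In electronic energy in the gas phase, the change from B3LYP-D3(BJ)/def2-SVP to ωB97M-V/def2-TZVP//B3LYP-D3(BJ)/def2-SVP raises the barrier, counted from the minimum at the reactant end of the path, by 5.8 kcal/mol.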